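A: The forecaster had the structures, the bonds that change and what was asked, and it had no number of the calculation. The drawing in front of it was `[C@@H]12[C@H](CC[C@@H]1CN(C2)S(=O)(c1ccc(C(F)(F)F)cc1)=O)NC(=O)[C@H](CCC)[N:9](C)CCC[CH2:1][Br:7]>>N1(S(c2ccc(C(F)(F)F)cc2)(=O)=O)C[C@H]2CC[C@@H]([C@H]2C1)NC(=O)[C@H](CCC)[N+:9]1([CH2:1]CCC1)C.[Br-:7]`

B: What stands on the left side?

A: N9 carries a methyl group and a chain of four carbons, and the terminal carbon of that chain, C1, bears Br7. The third group on N9 is a carbon bearing a propyl chain and an amide group. The amide nitrogen carries a hydrogen and links to a fused pair of five-membered rings. One nitrogen of that ring system carries a sulfonyl group with a trifluoromethyl aryl ring.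

B: And on the right?

A: The product has a new five-membered ring holding a nitrogen with a positive formal charge, and bromide is the second product. N9-C1 forms and C1-Br7 breaks.

Read left to right, the step is a cyclisation in which an amine drives out bromide from its own chain.

B: What did the forecaster make of the energy?

A: It reasoned that two neutral groups would separate into opposite charges with nothing around them. The forecaster thought only the molecule itself could stabilise the growing ion pair. It expected this to push the barrier up.

B: Did anything work the other way?

A: The forecaster judged the nitrogen to be fairly electron-rich. It also reasoned that the amide hydrogen could lean toward the departing bromide. Such contacts should lower the barrier, though the reacting shape might pay something for them.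

B: And its picture of the transition state?

A: The forecaster pictured a late transition state with much of the charge transfer complete. It expected C1-Br7 to be strongly stretched there. N9-C1 should be fairly short there, yet clearly longer than the bond in the product.

B: What stands against that?

A: Barriers start from the minimum at the start of the path, in gas-phase free energy (Grimme's treatment of low modes, 298 K, 1 atm), unless noted. Both geometries and energies were computed with OrbMol v2, which is a neural network potential.

B: How high is the climb?

A: The calculation arrives at a barrier that comes to 25.2 kcal/mol. The blind forecast of 21.0 kcal/mol for the barrier lies 4.2 kcal/mol under the calculated value. One initial conformer lies behind the barrier.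

B: And the two sides set against each other?

A: This step has a -8.4 kcal/mol reaction energy between the two end minima, with the products together as an ion pair.

B: How far have the two bonds changed at the saddle point?

A: GFN2-xTB provided the bond orders, of Wiberg's kind. The optimised structure has an N9-C1 bond order of 0.30 at the saddle beside a C1-Br7 bond order of 0.59. By these bond orders, the transition state comes earlier than the forecaster pictured.

B: Now the distances, with the bond to nitrogen.

A: The structures give N9-C1 at 1.51 Å at the product end of the path and N9-C1 at 2.07 Å in the transition state. The forecast of 2.05 Å for N9-C1 is 0.02 Å shorter than the calculated value.

B: And the bond to bromine?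

A: Here the computed structures show C1-Br7 measuring 1.95 Å in the path's first minimum and C1-Br7 at 2.43 Å at the saddle point. The guess of 2.60 Å for C1-Br7 is 0.17 Å longer than the calculated value. The potential imitates ωB97M-V with def2-TZVPD.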